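A methyl group sits at each end of the carbon-nitrogen double bond of the imine `C/[N:7]=[CH:4]\C`: one on C4, which also carries a hydrogen, and one on N7. In formamidine, `[H]/[N:1]=[CH:6]/N`, the double bond joins N1, which carries a hydrogen, to C6, which carries a hydrogen and an amino group. C6 therefore has two nitrogen neighbours as drawn, and C4 has one. The step as written is `C/[N:7]=[CH:4]\C.[H]/[N:1]=[CH:6]/N>>C[N:7]1[C@H:4](C)[NH:1][C@@H:6]1N`. By its class are meant the steps of two public data sets, computed anew, that share its pattern of bonds formed, broken and changed in order between the same elements.

Each reactant brings one carbon-nitrogen double bond to the step, and no atom in either molecule carries a formal charge. The carbon of each molecule binds the nitrogen of the other. C4-N1 forms between the imine carbon and the formamidine nitrogen that carries the hydrogen. N7-C6 forms between the imine nitrogen and the formamidine carbon. C4-N7 drops to a single bond, and C6-N1 drops to a single bond. The two molecules combine one to one, and every atom of both reactants appears in the product. The hydrogen on N1 remains there, and no hydrogen passes from one partner to the other. The amino group and the two methyl groups stand outside the bond changes, each on the atom that carried it in the reactant.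

New in the product is a four-membered ring of single bonds, in which two nitrogens alternate with two carbons. C4 now bears two ring nitrogens, a methyl group and a hydrogen, and C6 bears two ring nitrogens, the amino group and a hydrogen; both are stereocentres as drawn.

Electronic energies in the gas phase, barriers from the separated molecules; both levels on geometries from B3LYP-D3(BJ)/def2-SVP. At B3LYP/def2-SVP this step's barrier is 52.9 kcal/mol, at B3LYP-D3(BJ)/def2-SVP 47.1 kcal/mol: a move by -5.8 kcal/mol. For that change the class's median is -6.5 kcal/mol over 31 steps computed alike; eight of ten lie between -6.9 kcal/mol and -5.5 kcal/mol; this step lies inside that span. In eight of ten or more of these steps the class's median, added to the barrier at B3LYP/def2-SVP, gave the barrier at B3LYP-D3(BJ)/def2-SVP to within 1.0 kcal/mol: on a next step of the class computed alike allow for that much. For this step too the sum came within the allowance: 46.4 kcal/mol, 0.7 kcal/mol from its barrier at B3LYP-D3(BJ)/def2-SVP; without the median added the miss is 5.8 kcal/mol; this step is itself among the 31 steps counted.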